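`COC(OC)[C:1]#[N+:8][CH-:7]/[C:3](C)=[N:6]/C`

A dimethoxymethyl group sits on C1, and methyl groups sit on C3 and N6, in the reaction `COC(OC)[C:1]#[N+:8][CH-:7]/[C:3](C)=[N:6]/C>>COC(OC)[c:1]1[n:6](C)[c:3](C)[cH:7][n:8]1`. As drawn, from left to right, this step is a ring closure of a C-imidoyl nitrile ylide to an imidazole. In the reactant, C1 is joined by a triple bond to N8, which bears a formal positive charge. N8 is bonded to C7, a carbon with one hydrogen and a formal negative charge. C7 is bonded in turn to C3, and C3 is joined by a double bond to the imine nitrogen N6. C1 and N6 stand at the two ends of this five-atom chain. C1-N6 forms and closes the chain into a five-membered ring. C7-C3 rises to a double bond, and C3-N6 drops to a single bond. C1-N8, a triple bond in the reactant, is a double bond in the drawn product. The product carries no formal charges, and C1 in it is bonded to both ring nitrogens. All barriers rest on electronic energies from B3LYP-D3(BJ)/def2-SVP; the geometries are those optimised in the gas phase, and a solvent model enters by single-point energies on them; every barrier is taken from the reactant at its lowest located minimum. The barrier of this step is 3.6 kcal/mol in the gas phase, 3.8 kcal/mol in a conductor-like polarizable continuum model of toluene: a change of +0.2 kcal/mol. Looking at all 64 counted steps of this class, the shifts centre on a median of +0.5 kcal/mol, with eight of ten inside +0.2 kcal/mol to +0.8 kcal/mol; this step is one of the counted; it lies at the lower edge of that span. If a further step of this class is in question, the barrier in the gas phase plus 0.5 kcal/mol serves as the estimate of the one in the conductor-like model of toluene, the margin being 0.3 kcal/mol, the span's greatest distance from the median; what the margin covers is the shift's spread among the counted steps, not a model's error; with 0.3 kcal/mol of margin on 0.5 kcal/mol, eight cases of ten share the sign of the shift, while its size runs from +0.2 kcal/mol to +0.8 kcal/mol. For the step at hand, 3.6 kcal/mol plus 0.5 kcal/mol gives 4.1 kcal/mol; computed in the conductor-like model of toluene, the barrier is 3.8 kcal/mol, and that leaves 0.3 kcal/mol, inside the margin; with nothing added the gap would be 0.2 kcal/mol: on this step the rule does worse than leaving the barrier as it is.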